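`CC(=O)/[CH:9]=[N+:7](/C)[O-:1].CC(=O)N[CH:8]=[CH2:2]`

Start with what sits on the atoms that are going to react, and keep your eye on the labels. In one molecule, C9 carries a hydrogen and an acetyl group and is double-bonded to N7. N7 carries a methyl group and O1, and as drawn N7 has a formal positive charge while O1 has a formal negative one. In the other molecule, C8 carries a hydrogen and an acetamido group, attached through its nitrogen, and is double-bonded to C2. C2 is a plain methylene end. Here is the step as drawn: `CC(=O)/[CH:9]=[N+:7](/C)[O-:1].CC(=O)N[CH:8]=[CH2:2]>>CC(=O)N[C@@H:8]1[C@@H:9](C(C)=O)[N:7](C)[O:1][CH2:2]1`. As drawn, from left to right, this step is a 1,3-dipolar cycloaddition of a nitrone to an alkene.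

What can you read off the right-hand side? The product holds a ring of five atoms. Walk around it with me: C9 is bonded to C8, C8 to C2, C2 to O1, O1 to N7, and N7 back to C9. So two bonds form, C9-C8 and O1-C2. You can see that C9-N7 drops to a single bond, and so does C8-C2. The acetyl group stays on C9, the acetamido group stays on C8 and the methyl group stays on N7. The carbon bearing the acetamido group therefore sits next to C9, and the methylene carbon C2 sits on oxygen. The formal charges are gone from the drawing. This path runs through the endo transition state, with the carbonyl of the acetyl group on C9 turned s-cis to the reacting C9-N7 double bond.

You need two conventions for the walk along the path. Note that unless something else is named, an energy here is an electronic energy at B3LYP-D3(BJ)/def2-SVP in the gas phase and a barrier is counted from the complex of the two partners. Note also that bond orders are Wiberg bond orders in the IAO basis.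

Now put your eye on C9 and C8, and on O1 and C2. 25% into the stretch of the path in which the bonds change, the electronic energy at B3LYP-D3(BJ)/def2-SVP in the gas phase stands at 11.0 kcal/mol above the complex of the two partners; C9-C8 is 2.46 Å long (bond order 0.13), O1-C2 is 2.23 Å long (0.17).

Where does the transition state lie? 53% of the stretch of the path in which the bonds change lies before the transition state. And judged by the bond orders, is it early, central or late? Early or late is judged here by the bond orders: on average the two forming bonds have come 44% of their way at the transition state (early under 40%, late over 60%), which makes it central; the place on the way, in per cent of the stretch, is a second measure. As for the profile, the path runs in one stage.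

How high does the transition state stand? The calculation gives a barrier of 17.3 kcal/mol above the complex of the two partners, in electronic energy at B3LYP-D3(BJ)/def2-SVP in the gas phase. Beside it stands a barrier of 18.9 kcal/mol above the complex of the two partners, in electronic energy at ωB97M-V/def2-TZVP//B3LYP-D3(BJ)/def2-SVP in the gas phase.

Now look again at C9-C8 and O1-C2, the two bonds you have been following. 77% into the stretch of the path in which the bonds change, the electronic energy at B3LYP-D3(BJ)/def2-SVP in the gas phase stands at 7.8 kcal/mol above the complex of the two partners; C9-C8 is 1.91 Å long (bond order 0.70), O1-C2 is 1.69 Å long (0.77). At 77% of that stretch the path is not yet at its end: the energy there lies 24.8 kcal/mol above the minimum at the product end of the path. For the step as a whole, the calculation finds a reaction energy that comes to -17.0 kcal/mol between the minima at the two ends of the path, in electronic energy at B3LYP-D3(BJ)/def2-SVP in the gas phase.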